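`CC/[N:4]=[C:6](\C)[CH-:9][N+:3]#[C:8]c1cc(F)cc(F)c1`

C8-N4: that is the one bond you have to make in `CC/[N:4]=[C:6](\C)[CH-:9][N+:3]#[C:8]c1cc(F)cc(F)c1>>CC[n:4]1[c:6](C)[cH:9][n:3][c:8]1-c1cc(F)cc(F)c1`, and you break none. Follow the atoms with me. On the left, N4 carries the ethyl group and a double bond to C6, and C6 carries a methyl group and is joined to C9. C9 bears the negative charge, its neighbour N3 bears the positive charge, and N3 is triply bonded to C8, which holds a ring with two fluorine atoms. C8 and N4 stand at the two ends of this chain, so a ring closes. The product carries a five-membered ring and no formal charges. C6-N4, C9-C6 and C8-N3 stand in that ring on the right.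

The step drawn here, read from left to right, is a ring closure of a C-imidoyl nitrile ylide to an imidazole.

How high is the saddle point on the way there? And when you quote its barrier, which number do you mean? Pin down the convention before you reply: the setting, unless another is named: electronic energy, ωB97M-V/def2-TZVP//B3LYP-D3(BJ)/def2-SVP, the gas phase, with a barrier measured from the reactant at its lowest located minimum. With that settled, the calculation places a barrier that comes to 2.8 kcal/mol above the reactant at its lowest located minimum, in electronic energy at ωB97M-V/def2-TZVP//B3LYP-D3(BJ)/def2-SVP in the gas phase.

Now walk through the kinds of energy, one at a time. What happens once the zero-point energy comes in? You get a barrier that comes to 2.7 kcal/mol above the reactant at its lowest located minimum, in electronic energy with zero-point energy at ωB97M-V/def2-TZVP//B3LYP-D3(BJ)/def2-SVP in the gas phase. The next stop is enthalpy, where you find a barrier that comes to 2.3 kcal/mol above the reactant at its lowest located minimum, in enthalpy at ωB97M-V/def2-TZVP//B3LYP-D3(BJ)/def2-SVP in the gas phase. The barrier, counted from the reactant at its lowest located minimum, moves by 0.5 kcal/mol when enthalpy takes the place of electronic energy at B3LYP-D3(BJ)/def2-SVP in the gas phase: the two values count as about the same.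

And the free energy of activation, what is it? It is the thermodynamic potential of the saddle point at constant temperature and pressure minus that of the reactant, the quantity that a rate equation takes as its barrier. The harmonic treatment gives a barrier that comes to 2.8 kcal/mol above the reactant at its lowest located minimum, in free energy (harmonic, 1 atm) at ωB97M-V/def2-TZVP//B3LYP-D3(BJ)/def2-SVP in the gas phase. Change how the low modes are handled, and you meet a barrier that comes to 2.9 kcal/mol above the reactant at its lowest located minimum, in free energy (low modes after Grimme, 1 atm) at ωB97M-V/def2-TZVP//B3LYP-D3(BJ)/def2-SVP in the gas phase. What about the standard state? Change it, and the harmonic treatment has a barrier that comes to 2.8 kcal/mol above the reactant at its lowest located minimum, in free energy (harmonic, 1 M) at ωB97M-V/def2-TZVP//B3LYP-D3(BJ)/def2-SVP in the gas phase. The low-mode treatment then has a barrier that comes to 2.9 kcal/mol above the reactant at its lowest located minimum, in free energy (low modes after Grimme, 1 M) at ωB97M-V/def2-TZVP//B3LYP-D3(BJ)/def2-SVP in the gas phase.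

Now hold the geometries still and change the method. What does each one give? With the saddle point and the minima on both sides kept as optimised at B3LYP-D3(BJ)/def2-SVP, the barrier in electronic energy above the reactant at its lowest located minimum in the gas phase comes to 1.6 kcal/mol at B3LYP-D3(BJ)/def2-SVP, 2.3 kcal/mol at B3LYP/6-31G(d), 1.9 kcal/mol at B3LYP-D3(BJ)/6-31G(d), 1.5 kcal/mol at M06-2X/def2-TZVP and 2.8 kcal/mol at ωB97M-V/def2-TZVP. Compare each with its starting point, one by one: in electronic energy in the gas phase, the change from B3LYP-D3(BJ)/def2-SVP to B3LYP/6-31G(d)//B3LYP-D3(BJ)/def2-SVP moves the barrier, counted from the reactant at its lowest located minimum, by 0.7 kcal/mol: the two values count as about the same. The next comparison: in electronic energy in the gas phase, the change from B3LYP-D3(BJ)/def2-SVP to B3LYP-D3(BJ)/6-31G(d)//B3LYP-D3(BJ)/def2-SVP moves the barrier, counted from the reactant at its lowest located minimum, by 0.3 kcal/mol: the two values count as about the same. And the last: in electronic energy in the gas phase, the change from B3LYP-D3(BJ)/def2-SVP to M06-2X/def2-TZVP//B3LYP-D3(BJ)/def2-SVP moves the barrier, counted from the reactant at its lowest located minimum, by 0.1 kcal/mol: the two values count as about the same.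

Where does the step lead? The closure has a -67.3 kcal/mol reaction energy between the minima at the two ends of the path, in electronic energy at ωB97M-V/def2-TZVP//B3LYP-D3(BJ)/def2-SVP in the gas phase. The path also has a -61.1 kcal/mol reaction energy between the minima at the two ends of the path, in electronic energy at B3LYP-D3(BJ)/def2-SVP in the gas phase.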